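`CC(C)O[CH2:8][C:6](=O)[N:3]=[N+:4]=[N-:7]>>CC(C)O[CH2:8][N:3]=[C:6]=O.[N:4]#[N:7]` is the isopropoxy member, and `CC(=O)OC[CH2:8][C:6](=O)[N:3]=[N+:4]=[N-:7]>>CC(=O)OC[CH2:8][N:3]=[C:6]=O.[N:4]#[N:7]` is the acetoxymethyl member. Taken from left to right as drawn, the one reaction is a Curtius rearrangement and so is the other.

The single change between the two structures is the group on C8: an isopropoxy group in the isopropoxy member, an acetoxymethyl group in the acetoxymethyl member. On the left-hand side of each reaction stands one molecule, an acyl azide, in which the carbonyl carbon C6 carries C8 and the azide chain N3-N4-N7. On the right-hand side stand two molecules: an isocyanate, with C8 bonded to N3, and dinitrogen, made up of N4 and N7. The C8-N3 bond is new on the right-hand side, and C6-N3 rises to a double bond there; N4-N7, double on the left-hand side, is triple on the right-hand side. The C8-C6 and N3-N4 bonds are gone. In both members the changed group stands on C8, an atom whose bonds change, on each side of the reaction. In the isopropoxy member the group's oxygen is bonded directly to C8, and the central isopropyl carbon is bonded to that oxygen. In the acetoxymethyl member a methylene carbon is bonded to C8, and the acetoxy oxygen stands on that methylene carbon.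

What is compared throughout is the electronic reaction energy at B3LYP-D3(BJ)/def2-SVP; a reaction energy is, for both members, the difference between the separate, relaxed molecules of the two sides, left-hand side subtracted from right-hand side; structures are not part of the comparison: reactants and products are the gas-phase ones in both media; a difference of 1.0 kcal/mol or less is too close to call; above that, the lower reaction energy is the more negative or less positive one. In the gas phase the isopropoxy member shows a reaction energy of -47.6 kcal/mol, the acetoxymethyl member one of -44.5 kcal/mol: a difference of 3.1 kcal/mol, and the isopropoxy member lies lower. In a conductor-like polarizable continuum model of toluene the reaction energy of the isopropoxy member is -46.9 kcal/mol and that of the acetoxymethyl member -44.2 kcal/mol; the two differ by 2.7 kcal/mol, with the isopropoxy member the lower. On paper, the acetoxymethyl member's reaction forwards and the isopropoxy member's backwards add up to an exchange, whose energy is the acetoxymethyl member's reaction energy less the isopropoxy member's. Between the gas phase and the conductor-like model of toluene the shifts in reaction energy are +0.7 kcal/mol for the isopropoxy member, +0.3 kcal/mol for the acetoxymethyl member; with its sign, the difference is +3.1 kcal/mol before and +2.7 kcal/mol after the change, 0.4 kcal/mol apart. For this class the count runs over 297 pairs, which draw on 203 reactions: the median shift of a reaction energy is 0.3 kcal/mol in size, the median change of a difference 0.2 kcal/mol; eight in ten differences change by 0.5 kcal/mol or less; a lower member is named in the gas phase in 148 pairs; in the conductor-like model of toluene that member stays lower in 139, gives way in none, and the call is too close in 9; this pair was itself counted. If a further pair from the class is to be judged, carry the difference in the gas phase over unchanged; eight times out of ten the difference in the conductor-like model of toluene lies within 0.5 kcal/mol of that; in 139 of the 148 ranked pairs the lower member stays the same; for a single reaction energy the median shift is 0.3 kcal/mol, above the difference's 0.2 kcal/mol yet under two times that; the 0.5 kcal/mol reflects how the differences scatter, not how accurate the continuum model is. For this pair the rule is off by 0.4 kcal/mol, a miss within the 0.5 kcal/mol that covers eight pairs in ten; the ranking is the same both times: the isopropoxy member lies lower in the gas phase and in the conductor-like model of toluene.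

How often such an estimate holds was counted on some computed cases of the class; for further cases it may hold less often.

B3LYP-D3(BJ)/def2-SVP puts the gas-phase reaction energies too high: on the same geometries ωB97M-V/def2-TZVP gives -57.1 kcal/mol for the isopropoxy member and -53.3 kcal/mol for the acetoxymethyl member.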